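Take the groups around the reacting atoms, as drawn in `C[S@@+:3]([CH2-:6])[CH2:9][CH2:1]c1ccco1>>C[S:3][CH3:6].c1coc([CH:1]=[CH2:9])c1`. S3 bears a positive formal charge and three carbons: a methyl group, C6 and C9. What is C6? A methylene carbon with a negative formal charge, and S3 is its only heavy-atom neighbour. And C9? A methylene carbon that links S3 to C1. You will see that C1 is a methylene carbon too, with H1 as one of its two hydrogens, and it carries a furan ring, joined through the ring carbon next to the oxygen. As drawn, from left to right, this step is an alpha',beta elimination of a free sulfonium ylide over five centres, the ylide carbon taking the beta hydrogen, giving an alkene and a sulfide. Which bonds change, then? H1-C1 breaks, C9-S3 breaks, and H1-C6 forms. What do you have at the end? C6 now bears three hydrogens and is a methyl group on neutral S3, in dimethyl sulfide, `CSC`. C1-C9 rises to a double bond, with C9 as a terminal methylene and C1 bearing one hydrogen and the furan ring, in `C=Cc1ccco1`. Gas phase, electronic energies, barriers from the reactant at its lowest located minimum; the geometries come from B3LYP-D3(BJ)/def2-SVP. This step's barrier reads 6.2 kcal/mol at B3LYP-D3(BJ)/def2-SVP and 13.0 kcal/mol at ωB97M-V/def2-TZVP, a move by +6.8 kcal/mol. In its class 62 steps are computed alike, median move +9.0 kcal/mol; between +7.3 kcal/mol and +10.2 kcal/mol fall eight of ten moves: this step lies under the lower end of that span. For a next step computed alike, put the ωB97M-V/def2-TZVP barrier at the B3LYP-D3(BJ)/def2-SVP barrier plus the class's median, allowance 1.7 kcal/mol: of the steps counted, eight of ten or more bear that out. On this step itself the barrier at B3LYP-D3(BJ)/def2-SVP lies 6.8 kcal/mol from the one at ωB97M-V/def2-TZVP; the median added brings it to 15.2 kcal/mol, 2.2 kcal/mol away: outside the allowance. The 62 steps counted include this step.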